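Notes to self on the ethyl shift from oxygen to nitrogen in `[H]/N=C(/C)[NH:1][O:2][CH2:6]C`, giving `[H]/N=C(/C)[N@H+:1]([O-:2])[CH2:6]C`.

Reading the drawing of the starting material: N1 carries one hydrogen and is bonded on one side to the amidine carbon, which also holds a methyl group and the imine nitrogen with its own hydrogen. On the other side N1 is bonded to O2. O2 in turn holds C6, the methylene carbon of an ethyl group. So N1 and O2 are direct neighbours, and C6 sits on O2, one atom away from N1. In the product N1 keeps its hydrogen, the amidine carbon and O2, and now also holds C6; it is drawn with a positive formal charge, and O2, left with N1 as its only partner, is drawn with a negative one. The bookkeeping is short: C6-N1 forms and C6-O2 breaks. The bond between N1 and O2 is drawn single on both sides.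

Open questions for the walk along the path. How high is the top? Where on the path does the transition state lie? Do the two bond changes come in one go or in separate stages? Where does each bond reach its midpoint?

Conventions before any number: by bond order is meant the Wiberg bond order in the IAO basis. Also, the level is B3LYP-D3(BJ)/def2-SVP in the gas phase and the energies are given in electronic energy, unless something else is named; a barrier is counted from the minimum at the reactant end of the path.

Start on the reactant side and look at the two distances from C6, one to O2 and one to N1. In the calculation, at 26% of the stretch of the path in which the bonds change the electronic energy at B3LYP-D3(BJ)/def2-SVP in the gas phase is 58.5 kcal/mol above the minimum at the reactant end of the path, with C6-N1 at 2.03 Å (bond order 0.06), C6-O2 at 1.76 Å (0.78).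

Next thing to look for is the top itself. For its location, the transition state lies at 67% of the stretch of the path in which the bonds change. The geometry there is worth keeping next to the other points: at 67% of the stretch of the path in which the bonds change the electronic energy at B3LYP-D3(BJ)/def2-SVP in the gas phase is 78.6 kcal/mol above the minimum at the reactant end of the path, with C6-N1 at 1.87 Å (bond order 0.44), C6-O2 at 1.92 Å (0.36). As a verdict on its character, judged by how far the bond changes have come, the transition state is central.

Now the height. The path's own top corresponds to a barrier in electronic energy above the minimum at the reactant end of the path at B3LYP-D3(BJ)/def2-SVP in the gas phase that comes to 78.6 kcal/mol. A single-point check on the same geometries yields a barrier in electronic energy above the minimum at the reactant end of the path at ωB97M-V/def2-TZVP//B3LYP-D3(BJ)/def2-SVP in the gas phase that comes to 77.7 kcal/mol.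

On the question of stages, along the path the bonds change in one stage. The midpoints of the two bonds are given separately: C6-O2 is half changed at 55% of the stretch of the path in which the bonds change, and C6-N1 is half changed at 68% of that stretch.

Last, step past the top toward the product side and look again at C6 and its two partners, N1 and O2. The computed path shows that at 75% of the stretch of the path in which the bonds change the electronic energy at B3LYP-D3(BJ)/def2-SVP in the gas phase is 77.8 kcal/mol above the minimum at the reactant end of the path, with C6-N1 at 1.84 Å (bond order 0.54), C6-O2 at 1.95 Å (0.26).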